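Looking at `C[SiH2:7][CH2:8][C@H:6](c1ccncc1)[F:1]>>C[SiH2:7][F:1].c1cc([CH:6]=[CH2:8])ccn1`, we have to make Si7-F1, and we have to break Si7-C8 and C6-F1. C8-C6 rises to a double bond. Let us read the left side slowly. C6 carries the fluorine and a pyridine ring, C8 is a methylene group between C6 and the silicon, and Si7 carries a methyl group and two hydrogens. On the right side the fluorine is bonded to the silicon, and the two carbons form a vinyl group on the pyridine ring. The step drawn here, read from left to right, is a four-centre beta-elimination of a 2-substituted ethylsilane.

We have one set of geometries to work with. The saddle point and the minima on both sides were optimised at B3LYP-D3(BJ)/def2-SVP in gas phase, and every other level on our board is a single point on those structures. What stays open? How high is the saddle point above the reactant at the level of the geometry itself? What energy separates the two sides? What becomes of both numbers when we strip the dispersion term from the level, and what becomes of them on the other basis set?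

We begin with the level of the geometry. Unless something else is named, an energy here is an electronic energy at B3LYP-D3(BJ)/def2-SVP in the gas phase and a barrier is counted from the reactant at its lowest located minimum. The step has to pass a barrier of 33.6 kcal/mol at B3LYP-D3(BJ)/def2-SVP in the gas phase, in electronic energy, above the reactant at its lowest located minimum. Comparing the two sides, the calculation finds a reaction energy of -11.4 kcal/mol at B3LYP-D3(BJ)/def2-SVP in the gas phase, in electronic energy, between the separate, relaxed molecules of the two sides.

Now one functional after another: we keep the basis set and take the dispersion term out of the level, with the structures untouched. The step now has a barrier of 33.1 kcal/mol at B3LYP/def2-SVP//B3LYP-D3(BJ)/def2-SVP in the gas phase, in electronic energy, above the reactant at its lowest located minimum. At B3LYP-D3(BJ)/def2-SVP, in electronic energy, the D3(BJ) dispersion term moves the barrier, counted from the reactant at its lowest located minimum, by 0.5 kcal/mol: the two values count as about the same. For the two sides, that single point gives a reaction energy of -18.5 kcal/mol at B3LYP/def2-SVP//B3LYP-D3(BJ)/def2-SVP in the gas phase, in electronic energy, between the separate, relaxed molecules of the two sides.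

Then one basis set after another: we put the dispersion term back and turn to the other basis set, again on the structures from the optimisation. What does the saddle point cost there? Here the step has a barrier of 29.3 kcal/mol at B3LYP-D3(BJ)/def2-TZVP//B3LYP-D3(BJ)/def2-SVP in the gas phase, in electronic energy, above the reactant at its lowest located minimum. From B3LYP-D3(BJ)/def2-SVP to B3LYP-D3(BJ)/def2-TZVP//B3LYP-D3(BJ)/def2-SVP the barrier, counted from the reactant at its lowest located minimum, falls by 4.3 kcal/mol; both barriers are in electronic energy in the gas phase. For the two sides, the calculation closes with a reaction energy of -20.9 kcal/mol at B3LYP-D3(BJ)/def2-TZVP//B3LYP-D3(BJ)/def2-SVP in the gas phase, in electronic energy, between the separate, relaxed molecules of the two sides.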